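What sits around the ring in this step? Read it off the drawing: `Cc1ccccc1[C:7]1=[CH:3][C:2](=[O:1])[C:6](=[O:5])[O:9]1>>Cc1ccccc1[C:7]([CH:3]=[C:2]=[O:1])=[O:9].[C-:6]#[O+:5]`. The step drawn here, read from left to right, is a loss of carbon monoxide from a furan-2,3-dione to an alpha-oxoketene.

Take the left side. It is one molecule with a five-membered ring of four carbons and one oxygen. C6 is a ring ester carbon: it holds O5 as its carbonyl oxygen, with single bonds to the ring oxygen O9 and to C2. Next to it, C2 is a ketone carbon carrying O1, and it is bonded to C3, the one ring carbon with a hydrogen. C7 bears the aryl group, a phenyl ring with a methyl group ortho to the point of attachment, and it has a double bond to C3.

What stands on the right? Two molecules. One is carbon monoxide, made of C6 and O5 alone. The other is an open chain: the aryl group on C7, now a ketone carbon, then C3, then C2 as the central carbon of the ketene.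

Which bonds go? O9-C6 breaks and C6-C2 breaks, both of them on C6. Neither break is matched by a new bond between atoms that were apart. Among the bonds between atoms that remain joined, O9-C7 rises to a double bond, C2-C3 rises to a double bond, and C3-C7 drops to a single bond. C6-O5 rises to a triple bond, with a formal negative charge on C6 and a formal positive charge on O5.

The level is B3LYP-D3(BJ)/def2-SVP in the gas phase, for geometries and harmonic frequencies too; the class is one in which one molecule becomes two; both reaction energies are taken between the separate, relaxed molecules of the two sides, the reactant side's energy being taken off the product side's. In electronic energy the reaction energy is 22.6 kcal/mol, with zero-point energy 17.9 kcal/mol: this step's correction comes to -4.7 kcal/mol. Splitting one molecule into two turns some vibrations into free motion; each vibration holds zero-point energy even at absolute zero, and the product side carries less of that energy. Taking every class together, over 8,144 computed steps in which one molecule becomes two, none larger than 24 non-hydrogen atoms, the corrections centre on a median of -3.8 kcal/mol, with four in five between -5.0 kcal/mol and -2.4 kcal/mol; for a step whose class is not counted, that gives: electronic reaction energy less 3.8 kcal/mol, margin 1.4 kcal/mol. For the 350 steps counted in this class alone the correction has a median of -4.3 kcal/mol and spans -4.5 kcal/mol to -3.9 kcal/mol in four cases of five; this step lies under that range. For a further step of the class: take 4.3 kcal/mol off its electronic reaction energy to obtain the one with zero-point energy; margin 0.4 kcal/mol (how far that range reaches from its median); it is the correction's spread that the margin measures: how accurate the reaction energy is at this level is another matter. For this step the count of molecules alone leads to 18.8 kcal/mol, the calculation to 17.9 kcal/mol: a gap of 0.9 kcal/mol, inside the count's margin of 1.4 kcal/mol. The class's rule, worked likewise: 22.6 kcal/mol less 4.3 kcal/mol gives 18.3 kcal/mol, 0.4 kcal/mol from the computed 17.9 kcal/mol, inside the class's margin of 0.4 kcal/mol; on this step the class's rule is the closer of the two; since the class's margin is the longer side of the class's range, a step beyond the end nearer the median can still lie inside that margin. This step's electronic reaction energy is better taken from ωB97M-V/def2-TZVP, which on the same geometries gives +14.1 kcal/mol.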